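Student: How high is the barrier when ethane adds across this diene, and what does the saddle point look like?

Let us begin with what the forecaster could see. It had the two reactants, `N/[C:7](O)=[C:8](\O)[CH:9]=[CH2:4]` and `C[CH3:3]`, the product `C[CH2:3][C:7](N)(O)/[C:8](O)=[CH:9]\[CH3:4]`, and the list of bonds that change. It had no number of any calculation in front of it, no geometry of the saddle point and no energy.

The structures alone tell this. In the reactants H3 is bonded to C3 of ethane. In the product the former H3 is bonded to C4, the end carbon of the vinyl group, and C3 is bonded to C7, the carbon that bears the amino group and a hydroxyl group. So C3-H3 breaks, C4-H3 forms and C7-C3 forms. Among the carbons of the diene, C7-C8 drops to a single bond, C8-C9 rises to a double bond and C4-C9 drops to a single bond. The six reacting atoms, C3, H3, C4, C9, C8 and C7, form a ring at the transition state.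

Now the forecast. The forecaster reasoned that nothing would help the alkane. It thought the carbon-hydrogen bond of ethane to be strong and unpolarised, and it thought that no neighbouring pi system could steady any radical or ionic character at C3. The forecaster argued that the amino and hydroxyl groups would make the diene a poor acceptor for an incoming carbon. The forecaster judged that these groups could support positive character at C7, but it thought that the alkyl fragment could take up no matching charge. The forecaster concluded that the six-membered array should therefore change all its bonds evenly, and it expected a very high barrier. The forecaster assumed a reaction close to thermoneutral or mildly energy-releasing, so it expected a central transition state. It pictured the hydrogen roughly between its two carbons, and it expected the new carbon-carbon bond to be long.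

Next, the geometry. The calculation gives 1.23 Å for C4-H3 and 2.65 Å for C7-C3 and 1.64 Å for C3-H3 at the transition state. To speak of how much each bond has changed we need a convention: by bond order is meant the Wiberg bond order in the IAO basis, by charge the IAO charge, at B3LYP-D3(BJ)/def2-SVP on the data set's geometries. On the two bonds of the hydrogen: C4-H3 has made 68% of its change in bond order at the transition state, and C3-H3 has made 70% of its change in bond order. On the carbon-carbon bond: C7-C3 has made 27% of its change in bond order. Set side by side, at the transition state, C4-H3 is further along than C7-C3, and at the transition state, C3-H3 is further along than C7-C3. So the bonds change less evenly than the forecaster expected. For the three as a group, on average the three forming and breaking bonds stand at 55% of their change in bond order at the transition state, and the calculation gives a synchronicity of 0.75 at the transition state. The charges it gives are -0.41 e on C3 at the transition state and 0.30 e on C7.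

Then the energies, and with them a word on conventions: the level is B3LYP-D3/TZVP in the gas phase and the energies are given in electronic energy, unless something else is named; a barrier is counted from the separate reactants, each as the data set optimised it on its own. The saddle point and the energies, at B3LYP-D3/TZVP, come from the RGD1 data set, which assigned the saddle point to this reaction with a trained classifier and reports no path followed from it at a DFT level; ours, on the data set's geometries, are the bond orders and charges, at B3LYP-D3(BJ)/def2-SVP. For the forward direction the calculation gives a barrier in electronic energy at B3LYP-D3/TZVP in the gas phase (above the separate reactants, each as the data set optimised it on its own) that comes to 57.0 kcal/mol. Between the two sides it gives a reaction energy of -12.5 kcal/mol in electronic energy at B3LYP-D3/TZVP in the gas phase (between the molecules of the two sides, each as the data set optimised it on its own). For the way back it gives a reverse barrier in electronic energy at B3LYP-D3/TZVP in the gas phase (above the product as the data set optimised it on its own) that comes to 69.5 kcal/mol.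

That leaves the verdicts, item by item. On the barrier: the blind forecast of 52.0 kcal/mol for the barrier in electronic energy at B3LYP-D3/TZVP in the gas phase (above the separate reactants, each as the data set optimised it on its own) was 5.0 kcal/mol too low. On the position of the saddle point: the blind forecast that the transition state would be central holds: the saddle point is central. On the bond from the hydrogen to the vinyl end: the blind forecast of 1.45 Å for C4-H3 at the transition state was 0.22 Å too long. On the new carbon-carbon bond: the forecast of 2.15 Å for C7-C3 was 0.50 Å too short.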